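`CO[c:1]1[cH:4][cH:3]oc(=O)[cH:7]1.CO[C:9]#[C:5]C`

What happens to the barrier of this ring-forming reaction when the group on C9 of the alkyne is changed?

Let us start at that one position. C9 is an alkyne carbon, and four groups are tried on it: methoxy, bromo, methylthio and trifluoromethyl. The four partners are `CC#COC`, `CC#CBr`, `CC#CSC` and `CC#CC(F)(F)F`. Each of them meets the same molecule, `COc1ccoc(=O)c1`, a six-membered ring with one oxygen atom in it and a carbonyl group beside that oxygen.

Drawn for the methoxy member, the reaction is `CO[c:1]1[cH:4][cH:3]oc(=O)[cH:7]1.CO[C:9]#[C:5]C>>CO[C:1]1=[CH:4][C@H:3]2OC(=O)[C@@H:7]1[C:9](OC)=[C:5]2C`. Read the labels with me. Two bonds form in every member, C7-C9 and C3-C5. C7 is the ring carbon next to the carbonyl carbon, and C3 is the ring carbon next to the ring oxygen. The alkyne thus spans the ring from C7 to C3. Meanwhile C9-C5 drops to a double bond, C1-C4 rises to a double bond, and C7-C1 and C4-C3 drop to single bonds.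

What differs sits in one place only. The varied group is bonded directly to C9, an atom that receives a new bond, and C5 carries its methyl group in all four members. As drawn, the members sort by the atom that joins the group to C9. In the methoxy member it is oxygen and in the methylthio member sulfur, each of these carrying a methyl group. The bromo member has a single bromine atom there, and the trifluoromethyl member a carbon bearing three fluorine atoms.

How high is the climb in each case? Energies are given in electronic energy at ωB97M-V/def2-TZVP//B3LYP-D3(BJ)/def2-SVP in the gas phase, unless something else is named, and a barrier is counted from the separated molecules. The lowest barrier in electronic energy above the separated molecules at ωB97M-V/def2-TZVP//B3LYP-D3(BJ)/def2-SVP in the gas phase in the series is 25.5 kcal/mol, for the trifluoromethyl member. Alongside it the calculation places a barrier for the methoxy member of 27.0 kcal/mol in electronic energy above the separated molecules at ωB97M-V/def2-TZVP//B3LYP-D3(BJ)/def2-SVP in the gas phase. The remaining two members form a pair: the barrier in electronic energy above the separated molecules at ωB97M-V/def2-TZVP//B3LYP-D3(BJ)/def2-SVP in the gas phase for the bromo member, 28.7 kcal/mol, and that for the methylthio member, 28.0 kcal/mol, are about the same. Across all four members there is a range of 3.2 kcal/mol between the lowest and the highest value of the barrier in electronic energy above the separated molecules at ωB97M-V/def2-TZVP//B3LYP-D3(BJ)/def2-SVP in the gas phase in the series.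

Now, what else changes from member to member? Take one quantity at a time. Does the reaction energy go along with the barrier here? In rising order of the reaction energy in electronic energy between the separate, relaxed molecules of the two sides at ωB97M-V/def2-TZVP//B3LYP-D3(BJ)/def2-SVP in the gas phase: the methoxy member, -42.5 kcal/mol; the bromo member, -41.2 kcal/mol; the trifluoromethyl member, -39.1 kcal/mol; the methylthio member, -36.5 kcal/mol. Among the four members, in two of the four pairs that differ in both, the lower barrier in electronic energy above the separated molecules at ωB97M-V/def2-TZVP//B3LYP-D3(BJ)/def2-SVP in the gas phase goes with the lower reaction energy between the separate, relaxed molecules of the two sides, in the other two with the higher: the two do not go one way together.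

Next come the geometries of the four saddle points. Keep one convention in mind for what comes next: the charges are IAO charges and the bond orders are of Wiberg's kind, in the IAO basis, at B3LYP-D3(BJ)/def2-SVP. The transition state is early in all four members. Look at C3-C5, which joins C3 to the alkyne carbon carrying the methyl group: in rising order of the length of C3-C5 at the transition state: the methoxy member, 2.07 Å, and the methylthio member, 2.10 Å, about the same; the trifluoromethyl member, 2.25 Å, and the bromo member, 2.26 Å, about the same. The other new bond, C7-C9, ends on the carbon that bears the varied group. The optimised structures have a C7-C9 distance of 2.41 Å at the transition state of the methoxy member and a C7-C9 distance of 2.36 Å at the transition state of the methylthio member. Beside them stand a C7-C9 distance of 2.19 Å at the transition state of the trifluoromethyl member and a C7-C9 distance of 2.22 Å at the transition state of the bromo member.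

Within one member, how do the two new bonds stand against each other? At the transition state of the methoxy member, C3-C5 is further along than C7-C9. At the transition state of the trifluoromethyl member, C7-C9 and C3-C5 are about equally far along, and C7-C9 and C3-C5 are about equally far along at the transition state of the bromo member.

Now turn to the charges on the two alkyne carbons, starting with the one that carries the methyl group. In rising order of the charge on C5 at the transition state: the methoxy member, -0.12 e; the bromo member, -0.06 e, and the methylthio member, -0.04 e, about the same; the trifluoromethyl member, -0.01 e. The carbon that carries the varied group comes next. In rising order of the charge on C9 at the transition state: the methylthio member, -0.20 e, and the bromo member, -0.18 e, about the same; the trifluoromethyl member, -0.13 e; the methoxy member, 0.16 e. Does the charge on C9 go along with the barrier here? Among the four members, in three of the four pairs that differ in both, the lower barrier in electronic energy above the separated molecules at ωB97M-V/def2-TZVP//B3LYP-D3(BJ)/def2-SVP in the gas phase goes with the more positive charge on C9 at the transition state, in the other one with the more negative.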